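The forecaster saw the two structures, the bonds that change, the level, the medium and the question, and it saw no number of the calculation. The reaction as drawn is `[H]/N=[CH:5]/[CH3:1].N[N:8]=[CH2:7]>>[H]/N=[CH:5]\[N:8](N)[CH2:7][CH3:1]`. Partner A is `[H]/N=[CH:5]/[CH3:1]`, which bears C1 and C5, and partner B is `[CH2:7]=[N:8]N`, which bears C7 and N8.

The drawing alone says a good deal. In partner A, C1 is a methyl carbon bonded to C5, and C5 carries a double bond to a nitrogen that bears one hydrogen. In partner B, N8 carries an amino group and a double bond to C7, a methylene end. Two bonds form and one breaks: C1-C7 forms, C5-N8 forms and C1-C5 breaks, while C7-N8 drops to a single bond. The product is one molecule. In it, N8 bears the amino group, an ethyl group made of C7 and C1, and the carbon C5, which keeps its double bond to nitrogen. At the transition state the reacting atoms form a ring of four atoms: C1, C5, N8 and C7.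

The forecaster pictured a methyl carbon migrating between two centers through this small ring. It reasoned that such a migration would be electronically very unfavorable. It argued that the migrating carbon would have to bond to two partners with a single orbital, and that the small ring would force poor overlap. The forecaster expected a barrier in the range of thermally forbidden four-center shifts. That barrier should stand above those of ordinary additions and cycloadditions. The forecaster thought that the amino group on N8 would help the C5-N8 bond begin to form, but that nothing would stabilize a migrating methyl. It judged the overall energy change to be near neutral, since one carbon-carbon bond and one pi bond would be traded for a carbon-carbon and a carbon-nitrogen single bond. The forecaster concluded that the transition state should be central. It expected C1-C5 to be stretched there, and that C5-N8 would still be rather long.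

The energy comes next. Barriers are counted from the separated molecules; unless something else is named they are given in electronic energy, in the gas phase, at ωB97M-V/def2-TZVP//B3LYP-D3(BJ)/def2-SVP. The climb can be divided into what each partner pays to take on its shape at the top and what the two partners then return through their contact. The 91.5 kcal/mol of electronic energy to distort partner A, the 10.9 kcal/mol of electronic energy to distort partner B and the electronic interaction energy of -13.5 kcal/mol between them add up to the barrier of 88.9 kcal/mol in electronic energy above the separated molecules at B3LYP-D3(BJ)/def2-SVP in the gas phase. The step itself carries a 92.6 kcal/mol barrier in electronic energy above the separated molecules at ωB97M-V/def2-TZVP//B3LYP-D3(BJ)/def2-SVP in the gas phase. The blind forecast of 58.0 kcal/mol for the barrier in electronic energy above the separated molecules at ωB97M-V/def2-TZVP//B3LYP-D3(BJ)/def2-SVP in the gas phase came out 34.6 kcal/mol too low.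

The geometry of the top of the climb is the next question. The optimised structure has a single imaginary frequency of 895i cm-1, and the path runs in one stage. The product end of the path serves as the reference for the new carbon-nitrogen bond, with a C5-N8 distance of 1.38 Å at the product end of the path. The transition state has a C5-N8 distance of 1.63 Å at the transition state. The forecast of 1.95 Å for C5-N8 came out 0.32 Å too long. The carbon-carbon bond that breaks starts from a C1-C5 distance of 1.49 Å at the reactant end of the path, and the transition state has a C1-C5 distance of 1.94 Å at the transition state. The forecast of 2.10 Å for C1-C5 came out 0.16 Å too long. The new carbon-carbon bond has a C1-C7 distance of 1.53 Å at the product end of the path in the product, and in the computed transition state it shows a C1-C7 distance of 2.27 Å at the transition state.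

The motion across the top involves all three of these bonds. C1-C5 makes up 63% of the stretching of the three forming and breaking bonds in the imaginary mode, C5-N8 makes up 22% of the stretching of the three forming and breaking bonds in the imaginary mode, and C1-C7 makes up 15% of the stretching of the three forming and breaking bonds in the imaginary mode.

The frontier orbitals of the separated partners offer two possible pairings. The gap from the HOMO of partner A to the LUMO of partner B at B3LYP-D3(BJ)/def2-SVP, 7.3 eV, is larger than the gap from the HOMO of partner B to the LUMO of partner A at B3LYP-D3(BJ)/def2-SVP, 6.3 eV. To follow the electrons at the transition state, two terms need a definition. By bond order is meant the Wiberg bond order in the IAO basis, by charge the IAO charge, at B3LYP-D3(BJ)/def2-SVP. Between the partners, partner A has taken up 0.17 e of charge at the transition state, and partner B has given up 0.17 e of charge at the transition state. At the methylene end, the path opens with -0.23 e on C7 at the reactant end of the path, and the transition state carries -0.05 e on C7 at the transition state. The methyl carbon shows -0.41 e on C1 at the reactant end of the path, and the transition state carries -0.50 e on C1 at the transition state.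

Bond orders describe the ring at its midpoint of change in another way. The transition state has C5-N8 with a bond order of 0.71, C1-C5 with a bond order of 0.55 and C1-C7 with a bond order of 0.30. The old double bond of partner B appears as C7-N8 with a bond order of 1.32. Measured against the two ends of the path, C5-N8 has made 61% of its change in bond order, C1-C5 has made 47% of its change in bond order, and C1-C7 has made 29% of its change in bond order. At the transition state, C5-N8 is further along than C1-C7. On average the three forming and breaking bonds stand at 46% of their change in bond order at the transition state. The blind forecast that the transition state would be central holds: the transition state is central.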